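What can be read off the drawing before any number is asked for? Take the bromo reaction as drawn: `O=c1o[cH:4][cH:5][cH:9][c:7]1C(F)(F)F.Br[C:8]#[CH:6]>>O=C1O[C@@H:4]2[CH:5]=[CH:9][C@@:7]1(C(F)(F)F)[C:8](Br)=[CH:6]2`. The ring of `O=c1o[cH:4][cH:5][cH:9][c:7]1C(F)(F)F` reacts at C4 and C7, and C7 carries the trifluoromethyl group. C4 carries only hydrogen. The alkyne `[CH:6]#[C:8]Br` reacts at C6 and C8, and two bonds form, C7-C8 and C4-C6. The one change stands on C8, an atom that gains a bond: bromine there in the bromo member, hydrogen there in the hydrogen member, whose partner is `[CH:8]#[CH:6]`. C8 is also the atom that joins C7, the carbon with the trifluoromethyl group.

The forecaster reasoned that bromine would lower the empty orbital of the alkyne and polarise the triple bond. That polarisation should pair C6 readily with C4. The forecaster expected the large bromine to gain dispersion contact with the ring. The forecaster assumed that the meeting of bromine and the trifluoromethyl group would be muted because C7-C8 would form late. The forecaster concluded that the bromo member would have the lower barrier. The forecaster guessed a size for that gap as well.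

Unless something else is named, an energy here is an electronic energy at ωB97M-V/def2-TZVP on geometries from B3LYP-D3(BJ)/def2-SVP in the gas phase, and a barrier is counted from the separated molecules. On the ranking of the two members, the blind forecast that the bromo member would have the lower barrier does not hold: the barrier in electronic energy above the separated molecules at ωB97M-V/def2-TZVP//B3LYP-D3(BJ)/def2-SVP in the gas phase for the bromo member, 25.9 kcal/mol, is higher than that for the hydrogen member, 22.2 kcal/mol. The blind forecast of 2.0 kcal/mol for the gap by which the bromo member would lie below the other, both barriers taken in electronic energy above the separated molecules at ωB97M-V/def2-TZVP//B3LYP-D3(BJ)/def2-SVP in the gas phase, came out 5.7 kcal/mol too large.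

What exactly separates the two members? The barrier in electronic energy above the separated molecules at ωB97M-V/def2-TZVP//B3LYP-D3(BJ)/def2-SVP in the gas phase of the bromo member lies 3.7 kcal/mol above that of the hydrogen member.

What must be known about each saddle point? Bond orders are Wiberg bond orders in the IAO basis and charges are IAO charges, at B3LYP-D3(BJ)/def2-SVP. The change stands on C8. The question now is how C7-C8 stands beside C4-C6. At the transition state of the bromo member, C4-C6 is further along than C7-C8. How evenly do the two forming bonds change in each member? The synchronicity at the transition state of the bromo member, 0.75, is smaller than that at the transition state of the hydrogen member, 0.90. And where on the path do the saddle points lie? The transition state is early in both members, and the two members are about the same in the mean share of their change in bond order that the two forming bonds have made, the charge on C7, the charge on C4 and the charge on C8, all at the transition state. C6 remains to be read, and the calculation places C6 with a charge of -0.22 e at the transition state of the bromo member beside C6 with a charge of -0.20 e at the transition state of the hydrogen member.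

Where does the step end? The reaction energy in electronic energy between the separate, relaxed molecules of the two sides at ωB97M-V/def2-TZVP//B3LYP-D3(BJ)/def2-SVP in the gas phase for the hydrogen member, -40.6 kcal/mol, is higher than that for the bromo member, -42.0 kcal/mol.

One last question is what the barriers look like on the geometry's own footing. The barrier in electronic energy above the separated molecules at B3LYP-D3(BJ)/def2-SVP in the gas phase for the bromo member, 20.5 kcal/mol, is higher than that for the hydrogen member, 17.9 kcal/mol.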